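`CC(C)c1ccc[c:5]([N:3]=[N+:7]=[N-:8])[n:6]1`

Start with what sits where, as you would on any drawing. The six-membered ring has a single ring nitrogen, N6, and both ring carbons beside it carry a group. C5 holds the azide group, attached through N3 and running on to N7 and N8. The ring carbon on the other side of N6 holds an isopropyl group.

The step as drawn is `CC(C)c1ccc[c:5]([N:3]=[N+:7]=[N-:8])[n:6]1>>CC(C)c1ccc[c:5]2[n:3][n:7][n:8][n:6]12`. The step drawn here, read from left to right, is an azide-tetrazole ring closure. Nothing joins the molecule and nothing leaves it. The new bond on the drawing is N6-N8, between the ring nitrogen and the end nitrogen of the azide group. That closes a five-membered ring made of C5, N3, N7, N8 and N6, fused to the six-membered ring, and the isopropyl group stays where it was.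

The saddle point of this closure and the minima on both sides were optimised at B3LYP-D3(BJ)/def2-SVP in gas phase, and every other level here is a single point on those structures. As somebody who makes molecules, I have three questions. How high is the barrier to closing the ring? Does the closed form lie below the open azide or above it? How far does each answer differ from one level to the next? Unless the sentence names something else, read every energy as electronic energy at B3LYP-D3(BJ)/def2-SVP in the gas phase and every barrier as measured from the reactant at its lowest located minimum.

For the ring closure, the calculation arrives at a barrier of 19.5 kcal/mol at B3LYP-D3(BJ)/def2-SVP in the gas phase, in electronic energy, above the reactant at its lowest located minimum. The single points on those structures begin with a barrier of 17.9 kcal/mol at B3LYP/6-31G(d)//B3LYP-D3(BJ)/def2-SVP in the gas phase, in electronic energy, above the reactant at its lowest located minimum. The second of them comes to a barrier of 21.3 kcal/mol at M06-2X/6-311+G(d,p)//B3LYP-D3(BJ)/def2-SVP in the gas phase, in electronic energy, above the reactant at its lowest located minimum. The third stands at a barrier of 20.9 kcal/mol at ωB97X-D/def2-TZVP//B3LYP-D3(BJ)/def2-SVP in the gas phase, in electronic energy, above the reactant at its lowest located minimum.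

Now the product side, the closed ring against the open azide. Here the computed starting figure is a 0.1 kcal/mol reaction energy at B3LYP-D3(BJ)/def2-SVP in the gas phase, in electronic energy, between the reactant and the product, each at its lowest located minimum. The first single point returns a -2.0 kcal/mol reaction energy at B3LYP/6-31G(d)//B3LYP-D3(BJ)/def2-SVP in the gas phase, in electronic energy, between the reactant and the product, each at its lowest located minimum. The second has a -4.1 kcal/mol reaction energy at M06-2X/6-311+G(d,p)//B3LYP-D3(BJ)/def2-SVP in the gas phase, in electronic energy, between the reactant and the product, each at its lowest located minimum. The third has a -4.1 kcal/mol reaction energy at ωB97X-D/def2-TZVP//B3LYP-D3(BJ)/def2-SVP in the gas phase, in electronic energy, between the reactant and the product, each at its lowest located minimum.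

How far, then, does each single point stand from the barrier at the geometry's own level? Take them in the same order. Set against B3LYP-D3(BJ)/def2-SVP, B3LYP/6-31G(d)//B3LYP-D3(BJ)/def2-SVP lowers the barrier, counted from the reactant at its lowest located minimum, by 1.6 kcal/mol; both barriers are in electronic energy in the gas phase. For the second single point, set against B3LYP-D3(BJ)/def2-SVP, M06-2X/6-311+G(d,p)//B3LYP-D3(BJ)/def2-SVP raises the barrier, counted from the reactant at its lowest located minimum, by 1.8 kcal/mol; both barriers are in electronic energy in the gas phase. For the third, set against B3LYP-D3(BJ)/def2-SVP, ωB97X-D/def2-TZVP//B3LYP-D3(BJ)/def2-SVP raises the barrier, counted from the reactant at its lowest located minimum, by 1.4 kcal/mol; both barriers are in electronic energy in the gas phase.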